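`C[CH:9]=[CH2:8].N#Cc1cccc([C:3](=[O:10])[O:2][OH:1])c1>>C[C@H:9]1[CH2:8][O:1]1.N#Cc1cccc([C:3]([OH:10])=[O:2])c1`

`FC(F)(F)C(F)(F)[CH:9]=[CH2:8].N#Cc1cccc([C:3](=[O:10])[O:2][OH:1])c1>>FC(F)(F)C(F)(F)[C@H:9]1[CH2:8][O:1]1.N#Cc1cccc([C:3]([OH:10])=[O:2])c1`

Taken from left to right as drawn, the one reaction is an epoxidation of an alkene by a peracid (the Prilezhaev reaction) and so is the other.

Both reactions start from the same oxidant and end with the same acid: the peracid `N#Cc1cccc(C(=O)OO)c1` on the left-hand side, and the carboxylic acid `N#Cc1cccc(C(=O)O)c1` on the right-hand side. Both alkenes have a methylene end, C8, doubly bonded to C9. The left-hand side of the methyl member holds propene, `C=CC`; that of the pentafluoroethyl member holds `C=CC(F)(F)C(F)(F)F`. The second molecule on each right-hand side is an epoxide: `C[C@H]1CO1` for the methyl member and `FC(F)(F)C(F)(F)[C@H]1CO1` for the pentafluoroethyl member.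

The bond changes read the same in both members. C8-O1 and C9-O1 are new bonds, and they close a three-membered ring of C8, C9 and O1. H1-O10 is a new bond as well. O1-H1 and O1-O2 are gone. C8-C9 drops to a single bond. On the acid side, O2-C3 rises to a double bond and C3-O10 drops to a single bond.

The one group changed is the group on C9: a methyl group in the methyl member, and in the pentafluoroethyl member a pentafluoroethyl group, joined to C9 through a carbon that carries two fluorines. On the left-hand side this group sits directly on C9, an alkene carbon whose bonds change. On the right-hand side it sits on the same atom, now a carbon of the epoxide ring.

One definition serves both members: right-hand side less left-hand side, taken between the separate, relaxed molecules of the two sides; which member has the lower, that is the more negative, reaction energy is said only for differences above 1.0 kcal/mol; the four reaction energies are electronic energies, computed for the gas phase; reactants and products keep the structures optimised at B3LYP-D3(BJ)/def2-SVP, at whichever level their energy is computed.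

At B3LYP-D3(BJ)/def2-SVP, -49.6 kcal/mol is computed as the reaction energy of the methyl member, -48.0 kcal/mol as that of the pentafluoroethyl member; the difference comes to 1.6 kcal/mol, and the lower value belongs to the methyl member.

At ωB97M-V/def2-TZVP the reaction energy of the methyl member is -51.4 kcal/mol and that of the pentafluoroethyl member -49.1 kcal/mol, so that the methyl member lies 2.3 kcal/mol lower.

The difference, the pentafluoroethyl member's reaction energy less the methyl member's, is what a formal exchange would cost or give: the pentafluoroethyl member's reaction forwards together with the methyl member's backwards.

On going from B3LYP-D3(BJ)/def2-SVP to ωB97M-V/def2-TZVP the reaction energy of the methyl member shifts by -1.8 kcal/mol, the one of the pentafluoroethyl member by -1.1 kcal/mol; that takes the difference from +1.6 kcal/mol to +2.3 kcal/mol: a change of 0.7 kcal/mol.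

Within the class (570 counted pairs from 412 reactions), a pair's difference changes by a median of 0.2 kcal/mol, against 1.8 kcal/mol for a reaction energy alone, both as sizes; in eight pairs out of ten the change is 0.5 kcal/mol or less; for the 314 pairs that can be ranked at B3LYP-D3(BJ)/def2-SVP, the ranking at ωB97M-V/def2-TZVP is the same in 289, reversed in none and too close to call in 25; this pair is part of that count.

For a pair of the class that was not counted, the difference at B3LYP-D3(BJ)/def2-SVP is kept as the estimate at ωB97M-V/def2-TZVP, with 0.5 kcal/mol either way covering eight cases out of ten; the ranking is kept in 289 of 314 ranked pairs; for a single reaction energy the median shift is 1.8 kcal/mol, two times the difference's 0.2 kcal/mol or more; the counts compare one setting with the other and give no verdict on either level.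

The rule, applied to this pair, misses by 0.7 kcal/mol, outside the 0.5 kcal/mol allowed; the methyl member stays the lower member, at B3LYP-D3(BJ)/def2-SVP and at ωB97M-V/def2-TZVP.

How often such an estimate holds was counted on some computed cases of the class; for further cases it may hold less often.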